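In `c1ccc(C[S@@:8]([CH2:7][CH:1]=[CH2:3])=[O:9])cc1>>c1ccc(C[S:8][O:9][CH2:3][CH:1]=[CH2:7])cc1`, one bond has to be made, C3-O9, and one has to be broken, C7-S8. The step drawn here, read from left to right, is a [2,3]-sigmatropic rearrangement of an allylic sulfoxide or selenoxide (the Mislow-Evans type). The reactant `[CH2:3]=[CH:1][CH2:7][S@@:8](=[O:9])Cc1ccccc1` is a neutral sulfoxide: S8 carries O9, drawn with a double bond, the allyl chain through its methylene carbon C7, and a benzyl group, and the drawing fixes the configuration at this sulfur. The allyl chain runs from C7 to the methine carbon C1 and on to the terminal methylene carbon C3, with a single bond between C7 and C1 and a double bond between C1 and C3. In the reactant, O9 is bonded to S8 alone. Beside the two bonds named at the outset, three bonds change their drawn order: C1-C7 rises to a double bond, C3-C1 drops to a single bond, and S8-O9 drops to a single bond. No hydrogen changes its place, and the benzyl group, with its bond to sulfur and its six-membered phenyl ring, is drawn alike on both sides. At the saddle point, the reacting atoms S8, C7, C1, C3 and O9 form a ring of five atoms. The product `[CH2:7]=[CH:1][CH2:3][O:9][S:8]Cc1ccccc1` is a sulfenate ester: O9 now bears S8 and C3, S8 now bears O9 and the benzyl group and has no drawn configuration, and C7 is the terminal methylene carbon of the new double bond. Electronic energies in the gas phase, barriers from the reactant at its lowest located minimum; both levels on geometries from B3LYP-D3(BJ)/def2-SVP. Between B3LYP-D3(BJ)/def2-SVP and ωB97M-V/def2-TZVP this step's barrier moves by +12.1 kcal/mol: from 15.0 kcal/mol to 27.1 kcal/mol. In its class, 63 steps computed alike, the same change comes to +12.1 kcal/mol in the median and to between +7.2 kcal/mol and +13.2 kcal/mol in eight of ten: this step lies inside that span. In eight of ten or more of these steps the class's median, added to the barrier at B3LYP-D3(BJ)/def2-SVP, gave the barrier at ωB97M-V/def2-TZVP to within 4.9 kcal/mol: on a next step of the class computed alike allow for that much. On this step itself 15.0 kcal/mol with the median added gives 27.1 kcal/mol, 0.0 kcal/mol from the 27.1 kcal/mol at ωB97M-V/def2-TZVP: within that allowance; without the median added the miss is 12.1 kcal/mol; this step is one of the 63 steps counted.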